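Which bonds change in the step below, how high is its barrier, and what margin does a further step of its class need? As drawn, the step `C[C:1](C/[N:6]=[CH:4]\N)=[C:9]=O>>C[C:1]12C[N:6]1[CH:4](N)[C:9]2=O` has a methyl group and a methylene group on C1, a doubly bonded oxygen on C9, a hydrogen and an amino group on C4, and the same methylene group on N6.

A class here gathers steps in which the same bonds change; in this step a carbon-carbon bond forms, a carbon-nitrogen bond forms, a carbon-carbon double bond becomes a single bond and a carbon-nitrogen double bond becomes a single bond; its fellow members are steps that start from one molecule, from a public data set, recomputed here. The class takes in which changing bonds share an atom and leaves out all else in a structure; in size the members go up to 9 non-hydrogen atoms.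

The reactant is one open-chain molecule with two unsaturated units: a ketene unit, in which C1 is doubly bonded to C9 and C9 to oxygen, and an amidine unit, in which C4 is doubly bonded to N6 and carries the amino group. A single methylene carbon links C1 to N6. Two bonds form: C4-C9 joins the amidine carbon to the central ketene carbon, and C1-N6 joins the other ketene carbon to the amidine nitrogen. C1-C9 drops to a single bond, and C4-N6 drops to a single bond. At the saddle point the reacting atoms C1, C9, C4 and N6 form a ring of four atoms.

The product is a fused bicycle. The new C1-N6 bond is shared by a three-membered ring through the methylene carbon and a four-membered ring through C4 and C9. C1 now bears the methyl group, the methylene carbon, N6 and C9, C4 bears hydrogen, the amino group, N6 and C9, and C9 is a ketone carbon between C1 and C4.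

B3LYP-D3(BJ)/def2-SVP, gas phase, for energies, geometries and harmonic frequencies alike; in this class one molecule passes through the saddle point, and both barriers count from the minimum at the reactant end of the path. Zero-point energy is what a molecule's vibrations keep at absolute zero; a barrier takes in its change from starting point to saddle point. -0.6 kcal/mol: that is the correction of this step, whose barrier is 48.5 kcal/mol in electronic energy and 47.9 kcal/mol with zero-point energy. 77 of this class's steps give a median correction of -1.9 kcal/mol; their middle four fifths span -2.8 kcal/mol to -0.5 kcal/mol; the step told here lies inside that range. For a further step of the class: its electronic barrier less 1.9 kcal/mol, margin 1.4 kcal/mol: enough in at least four of five counted steps. Here: 46.6 kcal/mol with the median correction, 47.9 kcal/mol by the calculation: 1.3 kcal/mol apart, inside the margin.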